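The step as drawn is `CC[C:8](C)=[N+:2]=[N-:9].CCC[C:6]#[C:1]C>>CCC[C:6]1=[C:1](C)[N:9]=[N:2][C@@:8]1(C)CC`.

At first sight the forecaster judged that the methyl and ethyl groups on C8 would push electron density into the dipole. The step drawn here, read from left to right, is a 1,3-dipolar cycloaddition of a diazo compound to an alkyne. Here partner A is `CC[C:8](C)=[N+:2]=[N-:9]`, which bears N2, C8 and N9, and partner B is `C[C:1]#[C:6]CCC`, which bears C1 and C6. C8, N2 and N9 make up the chain of the diazo group, with C8 and N9 at its two ends. C6 carries a propyl group and C1 a methyl group. Two bonds form, C8-C6 and N9-C1, and the five atoms C8, N2, N9, C1 and C6 close a ring in the product, where C6 and C1 are joined by a double bond and C8-N2 has dropped from a double to a single bond.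

The forecaster reasoned that C8 would be the more nucleophilic end of the dipole. With only alkyl groups on the alkyne, that partner should be scarcely polarized and should give no electronic help. The filled orbital of the dipole and the empty orbital of the alkyne were expected to govern the interaction. The carbon-carbon bond should then lead, and the nitrogen-carbon bond should lag. The forecaster expected C8-C6 to be the shorter of the two contacts at the saddle point and N9-C1 to be noticeably longer. The alkyl groups at the reacting carbons should raise the barrier somewhat, and the bending of the alkyne carbons should cost energy. The forecaster concluded that the barrier from the weakly bound complex would be raised by both effects. Since the reaction should be strongly exothermic, the transition state should sit on the early side of the path.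

The calculation locates a saddle point with a single imaginary frequency of 409i cm-1. Along the path the bonds change in one stage. The carbon-carbon contact is the natural place to start, and the optimised structure has a C8-C6 distance of 2.31 Å at the transition state. The forecast of 2.25 Å for C8-C6 was 0.06 Å too short, which counts as a hit. On the nitrogen side of the ring the same structure has an N9-C1 distance of 2.30 Å. The forecast of 2.45 Å for N9-C1 was 0.15 Å too long, which counts as a hit. At the other end of the path the ring is closed, with a C8-C6 distance of 1.51 Å at the product end of the path and an N9-C1 distance of 1.44 Å.

The next question is how high the saddle point stands. For the energies, energies are given in free energy (low modes after Grimme, 1 M) at B3LYP-D3(BJ)/def2-TZVP//B3LYP-D3(BJ)/def2-SVP in the gas phase and a barrier is counted from the complex of the two partners, unless something else is named. The approach has its price in each molecule: partner A needs 16.0 kcal/mol of electronic energy to distort partner A into its transition-state shape at B3LYP-D3(BJ)/def2-SVP in the gas phase. Partner B needs 11.5 kcal/mol of electronic energy to distort partner B into its transition-state shape at B3LYP-D3(BJ)/def2-SVP in the gas phase. Against these costs stands an electronic interaction energy of -14.9 kcal/mol between the two distorted partners at the transition state at B3LYP-D3(BJ)/def2-SVP in the gas phase. The electronic profile then shows a barrier of 12.5 kcal/mol in electronic energy above the separated molecules at B3LYP-D3(BJ)/def2-SVP in the gas phase. The figure for the climb itself comes out as a barrier of 20.9 kcal/mol in free energy (low modes after Grimme, 1 M) above the complex of the two partners at B3LYP-D3(BJ)/def2-TZVP//B3LYP-D3(BJ)/def2-SVP in the gas phase. The blind forecast of 25.0 kcal/mol for the barrier in free energy (low modes after Grimme, 1 M) above the complex of the two partners at B3LYP-D3(BJ)/def2-TZVP//B3LYP-D3(BJ)/def2-SVP in the gas phase was 4.1 kcal/mol too high. Beyond the saddle point the path ends with a reaction energy that comes to -37.1 kcal/mol in free energy (low modes after Grimme, 1 M) between the minima at the two ends of the path at B3LYP-D3(BJ)/def2-TZVP//B3LYP-D3(BJ)/def2-SVP in the gas phase.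

Among the frontier orbitals of the two molecules, the gap from the HOMO of partner B to the LUMO of partner A at B3LYP-D3(BJ)/def2-SVP, 5.7 eV, is smaller than the gap from the HOMO of partner A to the LUMO of partner B at B3LYP-D3(BJ)/def2-SVP, 6.7 eV. What remains is how far the electrons and the bonds have moved at the saddle point. For this, the bond orders are of Wiberg's kind, in the IAO basis and the charges are IAO charges, at B3LYP-D3(BJ)/def2-SVP. Partner A has given up 0.09 e of charge at the transition state, and partner B has taken up 0.09 e of charge at the transition state. The new ring bonds appear as C8-C6 with a bond order of 0.27 at the transition state and N9-C1 with a bond order of 0.25. In the old framework the structure has C6-C1 with a bond order of 2.50 and C8-N2 with a bond order of 1.28. The two forming bonds have made 25% of their change in bond order on average. The blind forecast that the transition state would be early holds: the transition state is early. For steps of this kind the more reliable ωB97M-V/def2-TZVP puts the reaction energy about 8 kcal/mol lower than B3LYP-D3(BJ)/def2-TZVP does, which would make it about -45 kcal/mol in free energy for this step.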